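Notes to self on the allyl shift in `[CH2:8]=[CH:5][CH2:13][O:11][c:4]1[cH:6][cH:7][cH:2][cH:3][c:12]1OC`. Start from the drawing. The ring carbon C4 carries the allyloxy group through O11, and its neighbour C12 carries a methoxy group. The allyl chain runs O11-C13, then C5, then the terminal methylene C8. In the product `[CH2:13]=[CH:5][CH2:8][C@@:12]1(OC)[CH:3]=[CH:2][CH:7]=[CH:6][C:4]1=[O:11]` the chain hangs on C12 by its other end. Bond C12-C8 forms and O11-C13 breaks. C4-O11 rises to a double bond, and C13-C5 rises to a double bond, while C5-C8 drops to a single bond. C12 ends up with four single bonds, still bearing the methoxy group, and the ring is left as a dienone. The transition state has the chair shape.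

What would one say with the structures alone? The forecaster reasoned that the barrier had to pay for disrupting the ring's sextet while the new bond is made. It thought that the methoxy group on C12 should help as a donor, but that building a quaternary carbon beside it would take part of that help back. For the reaction energy, the forecaster argued that the new carbonyl and the new carbon-carbon bond should roughly repay what the ring gives up. It expected the methoxy group on a saturated carbon to stop donating into the ring, which should make the step a bit less downhill.

Convention for everything below: unless something else is named, an energy here is an electronic energy at ωB97M-V/def2-TZVP on geometries from B3LYP-D3(BJ)/def2-SVP in the gas phase, and a barrier is counted from the reactant at its lowest located minimum. With that fixed, the calculation gives a 40.9 kcal/mol barrier in electronic energy above the reactant at its lowest located minimum at ωB97M-V/def2-TZVP//B3LYP-D3(BJ)/def2-SVP in the gas phase. The blind forecast of 31.0 kcal/mol for the barrier in electronic energy above the reactant at its lowest located minimum at ωB97M-V/def2-TZVP//B3LYP-D3(BJ)/def2-SVP in the gas phase was 9.9 kcal/mol too low. Across the step it finds an 11.0 kcal/mol reaction energy in electronic energy between the separate, relaxed molecules of the two sides at ωB97M-V/def2-TZVP//B3LYP-D3(BJ)/def2-SVP in the gas phase. On that energy balance, the blind forecast of -4.0 kcal/mol for the reaction energy in electronic energy between the separate, relaxed molecules of the two sides at ωB97M-V/def2-TZVP//B3LYP-D3(BJ)/def2-SVP in the gas phase was 15.0 kcal/mol too low.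

Now the other ways to quote the same saddle point. Starting point of the count: following the path back from the saddle point yields a 38.6 kcal/mol barrier in electronic energy above the minimum at the reactant end of the path at ωB97M-V/def2-TZVP//B3LYP-D3(BJ)/def2-SVP in the gas phase. Level of theory next: keeping the structures of the saddle point and of the minima on both sides as B3LYP-D3(BJ)/def2-SVP gave them, the barrier in electronic energy above the reactant at its lowest located minimum in the gas phase is 33.7 kcal/mol at B3LYP-D3(BJ)/def2-SVP, 39.9 kcal/mol at M06-2X/6-311+G(d,p), 37.3 kcal/mol at PBE0-D3(BJ)/def2-TZVP and 40.9 kcal/mol at ωB97M-V/def2-TZVP. As shifts, set against B3LYP-D3(BJ)/def2-SVP, M06-2X/6-311+G(d,p)//B3LYP-D3(BJ)/def2-SVP raises the barrier, counted from the reactant at its lowest located minimum, by 6.2 kcal/mol, both in electronic energy in the gas phase. Likewise, set against B3LYP-D3(BJ)/def2-SVP, PBE0-D3(BJ)/def2-TZVP//B3LYP-D3(BJ)/def2-SVP raises the barrier, counted from the reactant at its lowest located minimum, by 3.6 kcal/mol, both in electronic energy in the gas phase. Solvent models close the notes. For toluene, going from the gas phase to a conductor-like polarizable continuum model of toluene at B3LYP-D3(BJ)/def2-SVP, in electronic energy, moves the barrier, counted from the reactant at its lowest located minimum, by 0.3 kcal/mol, which counts as about the same, and going from the gas phase to the SMD (solvation model based on density) continuum model of toluene at B3LYP-D3(BJ)/def2-SVP, in electronic energy, moves the barrier, counted from the reactant at its lowest located minimum, by 0.4 kcal/mol, which counts as about the same. For acetonitrile, going from the gas phase to a conductor-like polarizable continuum model of acetonitrile at B3LYP-D3(BJ)/def2-SVP, in electronic energy, moves the barrier, counted from the reactant at its lowest located minimum, by 0.6 kcal/mol, which counts as about the same. With the other acetonitrile model, going from the gas phase to the SMD (solvation model based on density) continuum model of acetonitrile at B3LYP-D3(BJ)/def2-SVP, in electronic energy, raises the barrier, counted from the reactant at its lowest located minimum, by 1.1 kcal/mol.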